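`C[C:9]1=[CH:4][C@@H:7](Cl)[O:2]1>>C[C:9](/[CH:4]=[CH:7]\Cl)=[O:2]`

`C[C:9]1=[CH:4][C@@H:7](F)[O:2]1>>C[C:9](/[CH:4]=[CH:7]\F)=[O:2]`

Read from left to right, both reactions drawn here are of one class: each is a four-electron ring opening of a 2H-oxete.

Both reactions start from a four-membered ring of O2, C7, C4 and C9. In this ring, C9 carries a methyl group and is double-bonded to C4, and C4 bears one hydrogen. C7, the saturated ring carbon between O2 and C4, carries one hydrogen and a halogen. In both reactions the O2-C7 bond breaks and the ring opens. O2-C9 rises to a double bond, C4-C7 rises to a double bond, and C9-C4 drops to a single bond. The one group that is changed is the halogen: a chlorine atom in the chloro member, a fluorine atom in the fluoro member. It sits directly on C7, an atom that loses a bond to O2, and it stays there. Each product is an open-chain enone, a methyl ketone with O2 on C9, and the halogen on C7 stands cis to C9 as drawn.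

Gaps of 1.0 kcal/mol or less are left uncalled; either member's barrier starts from the reactant at its lowest located minimum; every barrier below is an electronic energy in the gas phase; the geometries come from B3LYP-D3(BJ)/def2-SVP for both levels.

For the chloro member the barrier at B3LYP-D3(BJ)/def2-SVP is 31.3 kcal/mol, for the fluoro member it is 30.7 kcal/mol: the two lie 0.6 kcal/mol apart, too close to call.

At ωB97M-V/def2-TZVP the barrier is 35.5 kcal/mol for the chloro member and 34.0 kcal/mol for the fluoro member: the two lie 1.5 kcal/mol apart, and the fluoro member has the lower barrier.

The change from B3LYP-D3(BJ)/def2-SVP to ωB97M-V/def2-TZVP moves the chloro member's barrier by +4.2 kcal/mol and the fluoro member's by +3.3 kcal/mol; taken as the fluoro member's barrier less the chloro member's, the gap is -0.6 kcal/mol at B3LYP-D3(BJ)/def2-SVP and -1.5 kcal/mol at ωB97M-V/def2-TZVP, a move of 0.9 kcal/mol.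

With 368 pairs of 264 reactions of this class counted, by size, the median move is 3.5 kcal/mol for a barrier and 0.3 kcal/mol for a gap, and eight gaps of ten move by 1.5 kcal/mol or less; where the gap is called at B3LYP-D3(BJ)/def2-SVP, in 296 pairs, the order holds at ωB97M-V/def2-TZVP in 279, turns in none and is too close to call in 17; this pair is one of those counted.

As for a further pair of this class, take the gap at B3LYP-D3(BJ)/def2-SVP as the estimate of the gap at ωB97M-V/def2-TZVP, usually to within 1.5 kcal/mol; the barriers themselves move at least twice as far: 3.5 kcal/mol in the median against 0.3 kcal/mol; what is counted is how the change of level carries through a pair, not the error of either level.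

For this pair the gap's move is 0.9 kcal/mol: within the 1.5 kcal/mol of eight in ten; at B3LYP-D3(BJ)/def2-SVP the two are too close to call; at ωB97M-V/def2-TZVP the fluoro member has the lower barrier.

How often such an estimate holds was counted on some computed cases of the class; for further cases it may hold less often.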